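Which bonds change in this step, how far has each come at the transition state, and how high is the barrier?

The reacting atoms sit in two molecules: partner A is `O=[S:4]1CCC1`, which bears S4, and partner B is `[O:5]=[C:3]([O:6][OH:1])c1cccc([N+](=O)[O-])c1`, which bears O1, H1, C3, O5 and O6. The ring of partner A has four members, three carbons and one sulfur. S4 is that sulfur, and it carries a doubly bonded oxygen. In partner B, O1 is the outer oxygen of the peroxy chain. It carries H1 and is joined to O6, and O6 is joined to C3. C3 also carries the carbonyl oxygen O5 and a benzene ring, which has a nitro group in the meta position.

Written out, the step is `O=[S:4]1CCC1.O=[N+]([O-])c1cccc([C:3](=[O:5])[O:6][OH:1])c1>>O=[S:4]1(=[O:1])CCC1.O=[N+]([O-])c1cccc([C:3]([OH:5])=[O:6])c1`. Two bonds form and two break: S4-O1 forms, H1-O5 forms, O1-O6 breaks and O1-H1 breaks. O1 passes to sulfur while H1 passes to O5. On the carbon, O6-C3 rises to a double bond and C3-O5 drops to a single bond. Do these changes run in one stage or in several? Which of them has come furthest at the saddle point?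

As drawn, from left to right, this step is an oxidation of a sulfoxide to a sulfone by a peracid. The barrier is computed for the neutral sulfoxide and the neutral peracid in the gas phase, so it gives no rate, and this step alone does not show how a sulfoxide compares with its sulfide.

Charges are IAO charges and bond orders are Wiberg bond orders in the IAO basis, at B3LYP-D3(BJ)/def2-SVP. At the start, the path has O1-O6 measuring 1.42 Å at the reactant end of the path and O1-H1 measuring 0.99 Å. The transition state has 2.12 Å for S4-O1 and 1.70 Å for H1-O5 and 1.00 Å for O1-H1 and 1.79 Å for O1-O6 at the transition state. As for the shape of the path, along the path the bonds change in one stage, and along the path O1-O6 changes before S4-O1. How far has each bond come? O1-O6 has made 47% of its change in bond order at the transition state, and S4-O1 has made 29% of its change in bond order. H1-O5 has made 11% of its change in bond order, and O1-H1 has made 5% of its change in bond order. Along the path H1-O5 and O1-H1 change together. Where does this place the saddle point between the two ends? The four forming and breaking bonds have made 23% of their change in bond order on average at the transition state, and the transition state is early.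

Now the energies. Energies are given in electronic energy at ωB97M-V/def2-TZVP//B3LYP-D3(BJ)/def2-SVP in the gas phase and a barrier is counted from the complex of the two partners, unless something else is named. Which partner gives electrons to which? The frontier orbitals offer a first answer: the gap from the HOMO of partner A to the LUMO of partner B at B3LYP-D3(BJ)/def2-SVP, 3.2 eV, is smaller than the gap from the HOMO of partner B to the LUMO of partner A at B3LYP-D3(BJ)/def2-SVP, 8.3 eV. The charges on sulfur are 1.01 e on S4 at the reactant end of the path and then 1.24 e on S4 at the transition state. For the oxygen in transit, the path has -0.33 e on O1 at the reactant end of the path and then -0.46 e on O1 at the transition state.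

What does it cost to bend each partner into its shape at the saddle point? The electronic distortion energy of partner A at B3LYP-D3(BJ)/def2-SVP in the gas phase, 1.5 kcal/mol, is smaller than that of partner B, 22.6 kcal/mol. Against that cost stands an electronic interaction energy of -20.1 kcal/mol between the two distorted partners at the transition state at B3LYP-D3(BJ)/def2-SVP in the gas phase.

How high is the step, and where does it end? The calculation puts the step at a 20.0 kcal/mol barrier in electronic energy above the complex of the two partners at ωB97M-V/def2-TZVP//B3LYP-D3(BJ)/def2-SVP in the gas phase. The path ends with a -79.7 kcal/mol reaction energy in electronic energy between the minima at the two ends of the path at ωB97M-V/def2-TZVP//B3LYP-D3(BJ)/def2-SVP in the gas phase.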